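Let us write the step across the board: `[CH3:3][OH:4].N#Cc1ccc([C:6](C(F)F)=[O:7])cc1>>[CH2:3]=[O:4].N#Cc1ccc([C@@H:6](C(F)F)[OH:7])cc1`. Four bonds change as drawn: H3-C6 and H4-O7 form, while H3-C3 and O4-H4 break. C3 carries three hydrogens and O4, and it gives up H3. O4 gives up H4. On the other molecule, C6 carries the difluoromethyl group, a benzene ring bearing the cyano group, and O7. So H3 passes from C3 to C6, and H4 passes from O4 to O7. With those changes, C3-O4 rises to a double bond and C6-O7 drops to a single bond. As drawn, from left to right, this step is an uncatalysed transfer of two hydrogens from an alcohol to a carbonyl group.

We have one saddle point for this step, and we take its structure, with the minima on both sides, from an optimisation at B3LYP-D3(BJ)/def2-SVP. Every other level on our board is a single point on those structures. Three questions stand open. How high is the saddle point at the level of the optimisation? Where does the step end? And how far does each number shift when we change the functional, or the basis set, and keep the structures?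

Unless something else is named, barriers are counted from the separated molecules and given in electronic energy, in the gas phase, at B3LYP-D3(BJ)/def2-SVP. For the climb to the saddle point, the calculation finds a barrier of 21.3 kcal/mol at B3LYP-D3(BJ)/def2-SVP in the gas phase, in electronic energy, above the separated molecules. The end of the step comes out as a reaction energy of 2.7 kcal/mol at B3LYP-D3(BJ)/def2-SVP in the gas phase, in electronic energy, between the separate, relaxed molecules of the two sides.

Now we keep the basis set and change the functional. Our next level is B3LYP/def2-SVP. The climb here comes to a barrier of 25.9 kcal/mol at B3LYP/def2-SVP//B3LYP-D3(BJ)/def2-SVP in the gas phase, in electronic energy, above the separated molecules. For the end of the step, we read a reaction energy of 3.4 kcal/mol at B3LYP/def2-SVP//B3LYP-D3(BJ)/def2-SVP in the gas phase, in electronic energy, between the separate, relaxed molecules of the two sides. In electronic energy in the gas phase, the change from B3LYP-D3(BJ)/def2-SVP to B3LYP/def2-SVP//B3LYP-D3(BJ)/def2-SVP raises the barrier, counted from the separated molecules, by 4.6 kcal/mol.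

Then we return to the functional of the optimisation and change the basis set, which brings us to B3LYP-D3(BJ)/6-31G(d). The climb on this board is a barrier of 25.5 kcal/mol at B3LYP-D3(BJ)/6-31G(d)//B3LYP-D3(BJ)/def2-SVP in the gas phase, in electronic energy, above the separated molecules. The end of the step stands at a reaction energy of 4.3 kcal/mol at B3LYP-D3(BJ)/6-31G(d)//B3LYP-D3(BJ)/def2-SVP in the gas phase, in electronic energy, between the separate, relaxed molecules of the two sides. In electronic energy in the gas phase, the change from B3LYP-D3(BJ)/def2-SVP to B3LYP-D3(BJ)/6-31G(d)//B3LYP-D3(BJ)/def2-SVP raises the barrier, counted from the separated molecules, by 4.2 kcal/mol.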